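No bond has to be broken in `[F:1][C:3][F:4].CC(C)(C1OCCO1)[C:6]#[CH:5]>>CC(C)(C1OCCO1)[C:6]1=[CH:5][C@:3]1([F:1])[F:4]`; C3-C5 and C3-C6 have to be made. The step drawn here, read from left to right, is an addition of a singlet carbene to an alkyne (a cyclopropene forms). The carbene is `[F:1][C:3][F:4]`, difluorocarbene: C3 carries F1 and F4 and nothing else, and it is neutral, with two bonds drawn to it. The alkyne `[CH:5]#[C:6]C(C)(C)C1OCCO1` is terminal. Its triple bond joins C5, which bears one hydrogen, to C6, which bears the substituent. That substituent begins at a carbon with no hydrogen, which is bonded to two methyl groups, to C6, and to a carbon of a five-membered ring with two oxygen atoms, the ring carbon that stands between those oxygens. In the product `CC(C)([C:6]1=[CH:5][C:3]1([F:1])[F:4])C1OCCO1`, C3, C5 and C6 make a three-membered ring, and C5-C6 is drawn there as a double bond inside that ring. C3 now bears two fluorines and its two ring bonds, C5 its hydrogen, and C6 the carbon with the two methyl groups. Electronic energies in the gas phase, barriers from the separated molecules; both levels on geometries from B3LYP-D3(BJ)/def2-SVP. 10.2 kcal/mol at M06-2X/def2-TZVP, 12.1 kcal/mol at ωB97M-V/def2-TZVP: this step's barrier moves by +1.9 kcal/mol between the two. Eight of ten of the 82 steps of its class computed alike show a move between +1.0 kcal/mol and +1.9 kcal/mol, with a median of +1.6 kcal/mol: this step lies at the upper edge of that span. What carries over to a next step computed alike is the barrier at M06-2X/def2-TZVP plus the class's median, with an allowance of 0.6 kcal/mol, as an estimate of the barrier at ωB97M-V/def2-TZVP: the sum lay that near in eight of ten or more of the steps counted. Two distances for this step: 1.9 kcal/mol between its barriers at M06-2X/def2-TZVP and at ωB97M-V/def2-TZVP as they stand, 0.3 kcal/mol once the median is added (11.8 kcal/mol): the latter is within the allowance. This step belongs to the 82 steps counted.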